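The bonds to be made and broken are read off the drawn reaction, `C[N-:9][N+:8]#[C:3]c1ccccc1.Cl[C:4]#[CH:1]>>C[n:9]1[n:8][c:3](-c2ccccc2)[c:4](Cl)[cH:1]1`. As drawn, from left to right, this step is a 1,3-dipolar cycloaddition of a nitrile imine to an alkyne. The nitrile imine `C[N-:9][N+:8]#[C:3]c1ccccc1` offers a chain of three reacting atoms: N9 carries the methyl group and a formal negative charge, N8 in the middle carries a formal positive charge and a triple bond to C3, and C3 carries the phenyl ring. The alkyne `Cl[C:4]#[CH:1]` has its triple bond between C4, which carries the chlorine, and C1, which carries a hydrogen. Two bonds form and none breaks as drawn: C3-C4 joins the carbon end of the nitrile imine to the chlorine-bearing carbon of the alkyne, and N9-C1 joins its nitrogen end to the other alkyne carbon. The triple bonds C3-N8 and C4-C1 become bonds of the new ring. The product `C[n:9]1[n:8][c:3](-c2ccccc2)[c:4](Cl)[cH:1]1` holds a five-membered ring of N9, N8, C3, C4 and C1, with no formal charge, in which N9 bears the methyl group, C3 the phenyl ring, C4 the chlorine and C1 its hydrogen. Barriers from the complex of the two partners, in electronic energy, in the gas phase, on geometries optimised at B3LYP-D3(BJ)/def2-SVP. 14.8 kcal/mol at B3LYP/def2-SVP, 11.3 kcal/mol at B3LYP-D3(BJ)/def2-SVP: this step's barrier moves by -3.5 kcal/mol between the two. Computed alike, 121 steps of its class show a median move of -1.9 kcal/mol; eight of ten are found in the span from -2.8 kcal/mol to 0.0 kcal/mol: this step lies under the lower end of that span. The barrier at B3LYP-D3(BJ)/def2-SVP of a next step computed alike is estimated by its barrier at B3LYP/def2-SVP with the class's median added, give or take 1.9 kcal/mol: for eight of ten or more of the counted steps the allowance was enough. If nothing is added, this step's barrier at B3LYP/def2-SVP is 3.5 kcal/mol off the one at B3LYP-D3(BJ)/def2-SVP; the sum with the median, 12.9 kcal/mol, is 1.6 kcal/mol off, within the allowance; the allowance is the greater distance from the median to an end of the span, so a step past the end nearer the median may still lie within it. This step belongs to the 121 steps counted.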